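Which bonds change when this nitrogen ring meets vinylcyclobutane, and how high is the barrier?

Begin with the groups on the reacting atoms in `C[c:3]1[n:5][n:2][cH:4][n:10][n:8]1.C1CC([CH:7]=[CH2:1])C1>>C[C@@:3]12[N:5]=[N:2][C@@H:4]([N:10]=[N:8]1)[C@H:7](C1CCC1)[CH2:1]2`. C3 bears a methyl group, C4 bears a hydrogen, C7 bears a hydrogen and a cyclobutyl group, and C1 is a methylene end with two hydrogens. The molecule on the left is a six-membered ring of two carbons and four nitrogens, running C3, N5, N2, C4, N10, N8. Walk round it in either direction and two nitrogens stand between C3 and C4: N5 and N2 on one side, N8 and N10 on the other. The molecule on the right holds one double bond, C1-C7, and a four-membered carbon ring attached to C7. None of the bonds of that four-membered ring changes in this reaction.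

Now read the product. C3 carries four single bonds, to the methyl group, N5, N8 and C1. C4 carries four as well, to its hydrogen, N2, N10 and C7. The two vinyl carbons have become a link between the two ring carbons: the methylene end is bonded to the methyl-bearing carbon, and the cyclobutyl-bearing carbon is bonded to the carbon with the hydrogen. C3 and C4 are now bridgeheads joined by three bridges of two atoms each: N5-N2, N8-N10 and C1-C7. All four nitrogens are still present in the product, and N5-N2 and N8-N10 are drawn as double bonds. Two bonds form, C3-C1 and C4-C7, in the same step. The question left is the height of the barrier to that joining.

Each number in a solvent rests on single points at the gas-phase geometries, in electronic energy at B3LYP-D3(BJ)/def2-SVP, and is set against the gas phase; the barrier is counted from the complex of the two partners; up to 0.5 kcal/mol counts as about the same. For the joining of C1 to C3 and of C7 to C4, the calculation finds a barrier of 14.4 kcal/mol in the gas phase. With the conductor-like model, acetonitrile lowers the barrier by 1.8 kcal/mol; toluene lowers it by 0.9 kcal/mol. With SMD, acetonitrile lowers the barrier by 0.8 kcal/mol; toluene raises it by 0.6 kcal/mol. The two continuum models part most for toluene: SMD gives a barrier 1.5 kcal/mol higher than the conductor-like model. By charge is meant the IAO charge. The labelled atoms are the six ring atoms C3, N5, N2, C4, N10 and N8 and the two vinyl carbons C1 and C7; at them C3-C1 and C4-C7 form, C1-C7 drops to a single bond, C3-N8, C3-N5, N10-C4 and N2-C4 drop to single bonds, and N8-N10 and N5-N2 rise to double bonds. At the transition state the labelled atoms bear 0.11 e less charge, signs aside, than at the reactant end of the path. Of every 100 steps computed alike whose labelled atoms bear over 0.10 e less charge, signs aside, at the transition state, acetonitrile in the conductor-like model lowers the barrier in 31, leaves it about the same in 36 and raises it in 33: this step is one of the 31 with the lower barrier; in SMD acetonitrile lowers this step's barrier.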